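What did the forecaster have in hand? The two drawn structures, the list of bonds that change, the method and the medium. No energy, no distance, no bond order. I start from the same place.

The reactant is `C[NH:8][C:4](=O)[N:7]=[CH2:5]`. N8 carries a methyl group and a hydrogen. It is bonded to C4, the carbonyl carbon. C4 is bonded to N7, and N7 is doubly bonded to the methylene carbon C5. The product is `C[NH:8][CH2:5][N:7]=[C:4]=O`. There N8 sits on C5, and C4 is doubly bonded to both N7 and the oxygen.

I commit to the bookkeeping. C5-N8 forms. N8-C4 breaks. C5-N7 drops to a single bond. N7-C4 rises to a double bond. The reacting atoms N8, C4, N7 and C5 form a ring of four atoms at the transition state.

Now the forecaster's line of thought. The forecaster reasoned that the lone pair on N8 could start to bond to C5 while the bond to C4 lengthens. It reasoned that the methyl group should make N8 a better nucleophile and so help the new bond. The forecaster thought that N8 would have to pivot through a point where it is only partly bonded to both carbons, and it expected this to cost energy. That was the forecaster's route to its guessed barrier. The forecaster judged the two ends of the step to be close in energy, and it argued that the transition state should therefore be central. For the geometry, the forecaster expected C4 to keep N8 more tightly than C5 could yet take it. The forming bond should then be the longer of the two, and both were expected to be stretched beyond ordinary single bonds.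

I move on to the calculation. Geometry comes before energy. I take the new bond. The optimised saddle point has a C5-N8 distance of 1.96 Å at the transition state. On this length, the forecast of 2.00 Å for C5-N8 is 0.04 Å longer than the calculated value and counts as a hit.

Next, the bond that is given up. It begins with an N8-C4 distance of 1.36 Å at the reactant end of the path. At the top of the path I find an N8-C4 distance of 1.55 Å at the transition state. The forecast of 1.80 Å for N8-C4 is 0.25 Å longer than the calculated value.

How far have the bonds come? A convention is needed here: the charges are IAO charges and the bond orders are of Wiberg's kind, in the IAO basis, at B3LYP-D3(BJ)/def2-SVP. In these terms C5-N8 has covered 46% of the way to its product bond order at the transition state, and N8-C4 has covered 34% of the way to its product bond order. Averaged, the two forming and breaking bonds have made 40% of their change in bond order on average. As to where the saddle point lies along the path, the blind forecast that the transition state would be central holds: the transition state is central.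

The energy remains. A second convention: barriers are counted from the minimum at the reactant end of the path; unless something else is named they are given in electronic energy, in the gas phase, at ωB97M-V/def2-TZVP//B3LYP-D3(BJ)/def2-SVP. The two ends are separated by a reaction energy of 2.6 kcal/mol in electronic energy between the minima at the two ends of the path at ωB97M-V/def2-TZVP//B3LYP-D3(BJ)/def2-SVP in the gas phase. The climb comes out as a 49.7 kcal/mol barrier in electronic energy above the minimum at the reactant end of the path at ωB97M-V/def2-TZVP//B3LYP-D3(BJ)/def2-SVP in the gas phase. For the height, the blind forecast of 33.0 kcal/mol for the barrier in electronic energy above the minimum at the reactant end of the path at ωB97M-V/def2-TZVP//B3LYP-D3(BJ)/def2-SVP in the gas phase lies 16.7 kcal/mol under the calculated value.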